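In `O=C1CC[N+:3](=[CH2:2])[N-:9]1.COC[C:8](C)=[CH2:5]>>COC[C@:8]1(C)[CH2:2][N:3]2CCC(=O)[N:9]2[CH2:5]1`, C8 carries a methyl group and a methoxymethyl group, and C5 is a bare methylene end. On the other molecule C2 is a methylene end on the positively charged N3. The negatively charged N9 is bonded to the carbonyl carbon of a five-membered ring that also holds N3.

What happens to these atoms? As drawn, from left to right, this step is a 1,3-dipolar cycloaddition of an azomethine imine to an alkene. Two bonds form, C2-C8 and N9-C5. C2-N3 drops to a single bond, and C8-C5 drops to a single bond.

What should the step cost? The forecaster reasoned that C8 would become a quaternary carbon, and it expected this to raise the barrier. The forecaster judged the alkene only weakly activated. It thought the neighbouring carbonyl would leave the dipole fairly reactive. The barrier should then stand somewhat above that of a monosubstituted alkene.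

What should the step release? The forecaster reasoned that two strong new bonds would replace the pi bond of the alkene and the pi system of the dipole. It expected the loss of charge separation to help as well. It concluded that the step would run downhill.

How high is the barrier, then? What follows is electronic energy at ωB97M-V/def2-TZVP on geometries from B3LYP-D3(BJ)/def2-SVP in the gas phase, with each barrier counted from the separated molecules, wherever nothing else is named. The saddle point carries a 12.8 kcal/mol barrier at ωB97M-V/def2-TZVP//B3LYP-D3(BJ)/def2-SVP in the gas phase, in electronic energy, above the separated molecules. The blind forecast of 16.0 kcal/mol for the barrier in electronic energy above the separated molecules at ωB97M-V/def2-TZVP//B3LYP-D3(BJ)/def2-SVP in the gas phase turned out 3.2 kcal/mol too high.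

Does that figure depend on the kind of energy? Zero-point energy is the vibrational energy that a molecule retains even at absolute zero. With this term the calculation gives a 14.5 kcal/mol barrier at ωB97M-V/def2-TZVP//B3LYP-D3(BJ)/def2-SVP in the gas phase, in electronic energy with zero-point energy, above the separated molecules. Enthalpy brings a 13.7 kcal/mol barrier at ωB97M-V/def2-TZVP//B3LYP-D3(BJ)/def2-SVP in the gas phase, in enthalpy, above the separated molecules. Free energy brings a 28.5 kcal/mol barrier at ωB97M-V/def2-TZVP//B3LYP-D3(BJ)/def2-SVP in the gas phase, in free energy (harmonic, 1 atm), above the separated molecules. The treatment of low modes leaves a 28.6 kcal/mol barrier at ωB97M-V/def2-TZVP//B3LYP-D3(BJ)/def2-SVP in the gas phase, in free energy (low modes after Grimme, 1 atm), above the separated molecules. The change of standard state brings a 26.6 kcal/mol barrier at ωB97M-V/def2-TZVP//B3LYP-D3(BJ)/def2-SVP in the gas phase, in free energy (harmonic, 1 M), above the separated molecules. With both changes the saddle point has a 26.7 kcal/mol barrier at ωB97M-V/def2-TZVP//B3LYP-D3(BJ)/def2-SVP in the gas phase, in free energy (low modes after Grimme, 1 M), above the separated molecules.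

And the level of theory? Keeping the structures of the saddle point and of the minima on both sides as B3LYP-D3(BJ)/def2-SVP gave them, the barrier in electronic energy above the separated molecules in the gas phase is 8.1 kcal/mol at B3LYP-D3(BJ)/def2-SVP, 17.5 kcal/mol at B3LYP/6-31G(d), 6.6 kcal/mol at PBE0-D3(BJ)/def2-SVP, 14.4 kcal/mol at ωB97X-D/def2-TZVP and 12.8 kcal/mol at ωB97M-V/def2-TZVP. Taking the levels in turn, going from B3LYP-D3(BJ)/def2-SVP to B3LYP/6-31G(d)//B3LYP-D3(BJ)/def2-SVP, in electronic energy in the gas phase, raises the barrier, counted from the separated molecules, by 9.4 kcal/mol. Next, going from B3LYP-D3(BJ)/def2-SVP to PBE0-D3(BJ)/def2-SVP//B3LYP-D3(BJ)/def2-SVP, in electronic energy in the gas phase, lowers the barrier, counted from the separated molecules, by 1.5 kcal/mol. Finally, going from B3LYP-D3(BJ)/def2-SVP to ωB97X-D/def2-TZVP//B3LYP-D3(BJ)/def2-SVP, in electronic energy in the gas phase, raises the barrier, counted from the separated molecules, by 6.3 kcal/mol.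

Solvent comes last. At B3LYP-D3(BJ)/def2-SVP, in electronic energy, a conductor-like polarizable continuum model of acetonitrile in place of the gas phase raises the barrier, counted from the separated molecules, by 4.0 kcal/mol, and at B3LYP-D3(BJ)/def2-SVP, in electronic energy, the SMD (solvation model based on density) continuum model of acetonitrile in place of the gas phase raises the barrier, counted from the separated molecules, by 3.1 kcal/mol. Turning to the second solvent, at B3LYP-D3(BJ)/def2-SVP, in electronic energy, a conductor-like polarizable continuum model of toluene in place of the gas phase raises the barrier, counted from the separated molecules, by 2.1 kcal/mol, and at B3LYP-D3(BJ)/def2-SVP, in electronic energy, the SMD (solvation model based on density) continuum model of toluene in place of the gas phase raises the barrier, counted from the separated molecules, by 1.5 kcal/mol.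

Where does the step lead? The path ends with a reaction energy of -30.7 kcal/mol at B3LYP-D3(BJ)/def2-SVP in the gas phase, in electronic energy, between the minima at the two ends of the path. It also ends with a reaction energy of -34.6 kcal/mol at ωB97M-V/def2-TZVP//B3LYP-D3(BJ)/def2-SVP in the gas phase, in electronic energy, between the minima at the two ends of the path. The step comes with a reaction energy of -45.4 kcal/mol at ωB97M-V/def2-TZVP//B3LYP-D3(BJ)/def2-SVP in the gas phase, in electronic energy, between the separate, relaxed molecules of the two sides. The blind forecast of -42.0 kcal/mol for the reaction energy in electronic energy between the separate, relaxed molecules of the two sides at ωB97M-V/def2-TZVP//B3LYP-D3(BJ)/def2-SVP in the gas phase turned out 3.4 kcal/mol too high.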